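Look at the bonds to be made and broken in `CN1[C:5](C)([CH3:9])[C@H:7]1[CH3:6]>>CN([C:5](C)=[CH2:9])[CH:7]=[CH2:6].[H][H]`: H6-H9 forms, and C6-H6, C7-C5 and C9-H9 break. The steps of its class are taken from two public data sets and computed anew: those in which the same pattern of bonds between the same elements forms, breaks and changes in order. One molecule goes in and two come out, and the drawn equation has no reagent in it. The starting material, `[CH3:6][C@H:7]1N(C)[C:5]1(C)[CH3:9]`, is an aziridine, a ring of three atoms: the nitrogen, C5 and C7. The nitrogen carries a methyl group. C5 carries two methyl groups, and one of them is C9, with H9 among its three hydrogens. C7 carries one hydrogen and one methyl group, and that methyl carbon is C6, with H6 among its three hydrogens. The two hydrogens that leave therefore start on two different methyl groups, on the two neighbouring ring carbons. The second methyl group on C5 and the methyl group on the nitrogen have no bond on the list of changes. C7-C5 is the ring bond between those two carbons. The nitrogen keeps its bonds to C5 and to C7, so the ring opens to a chain through the nitrogen. At the saddle point the reacting atoms form a ring of six atoms: H9, C9, C5, C7, C6 and H6. H9 and H6 leave as the molecule `[H][H]`. In `[CH2:6]=[CH:7]N(C)[C:5](=[CH2:9])C`, C6-C7 rises to a double bond and C5-C9 rises to a double bond, so the nitrogen now bears two alkene carbons. C6 and C9 are methylene ends, C7 keeps its one hydrogen, and C5 keeps its remaining methyl group.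

The geometries come from B3LYP-D3(BJ)/def2-SVP; the barriers, electronic energies in the gas phase, count from the minimum at the reactant end of the path. Between B3LYP/def2-SVP and B3LYP-D3(BJ)/def2-SVP this step's barrier moves by -2.3 kcal/mol: from 71.2 kcal/mol to 68.9 kcal/mol. The 35 steps of its class computed alike show -1.8 kcal/mol in the median for that change, eight of ten between -2.5 kcal/mol and -1.2 kcal/mol: this step lies inside that span. A next step of this class computed alike: its barrier at B3LYP/def2-SVP plus the class's median, give or take 0.7 kcal/mol, is what to expect at B3LYP-D3(BJ)/def2-SVP: it held in eight of ten or more of these steps. For this step too the sum came within the allowance: 69.4 kcal/mol, 0.5 kcal/mol from its barrier at B3LYP-D3(BJ)/def2-SVP; with nothing added the two barriers lie 2.3 kcal/mol apart; this step is itself among the 35 steps counted.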